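The bonds to be made, named by the labels of `COC(=O)[c:2]1c(=O)o[cH:1][cH:8][cH:6]1.C[C:3](Cl)=[CH2:7]>>COC(=O)[C@@:2]12C(=O)O[C@@H:1]([CH:8]=[CH:6]1)[C@:3](C)(Cl)[CH2:7]2`, are C2-C7 and C1-C3. The step drawn here, read from left to right, is a Diels-Alder reaction of a 2-pyrone with an alkene. The ring partner is a six-membered lactone whose four carbons C2, C6, C8 and C1 make up the diene, with C2-C6 and C8-C1 drawn as its double bonds and C6-C8 as the single bond between them. C1, one end of the diene, bears one hydrogen and is attached to the ring oxygen. C2, the other end, bears the ester group, a methoxycarbonyl substituent, and is attached to the lactone carbonyl carbon. C6 and C8 each bear one hydrogen. In the alkene partner, C3 bears a chlorine atom and a methyl group, and C7 is a methylene end. C2-C7 forms between the ester-bearing carbon and the methylene end, and C1-C3 forms between the carbon attached to the ring oxygen and the carbon bearing chlorine. C2-C6 drops to a single bond, C8-C1 drops to a single bond, and C7-C3 drops to a single bond, while C6-C8 rises to a double bond. The new ring in `COC(=O)[C@:2]12[CH:6]=[CH:8][C@H:1](OC1=O)[C@:3](C)(Cl)[CH2:7]2` is a six-membered carbocycle of C2, C6, C8, C1, C3 and C7, and the lactone carbonyl carbon and ring oxygen now form a two-atom bridge from C2 to C1. C2 now bears the ester group, the lactone carbonyl carbon, C6 and C7. C1 bears its hydrogen, the ring oxygen, C8 and C3. C3 bears chlorine, methyl, C1 and C7. Barriers from the separated molecules, in electronic energy, in the gas phase, on geometries optimised at B3LYP-D3(BJ)/def2-SVP. At B3LYP-D3(BJ)/def2-SVP this step's barrier is 18.9 kcal/mol, at ωB97M-V/def2-TZVP 23.5 kcal/mol: a move by +4.6 kcal/mol. Over 180 steps of the class, computed alike, that change has a median of +4.7 kcal/mol; its middle eight tenths run from +3.9 kcal/mol to +6.2 kcal/mol: this step lies inside that span. The barrier at B3LYP-D3(BJ)/def2-SVP with the class's median added came within 1.5 kcal/mol of the barrier at ωB97M-V/def2-TZVP in eight of ten or more of these steps: allow for as much on a next step of the class. This step's own barriers, 18.9 kcal/mol at B3LYP-D3(BJ)/def2-SVP and 23.5 kcal/mol at ωB97M-V/def2-TZVP, differ by 4.6 kcal/mol; adding the median gives 23.6 kcal/mol and leaves 0.1 kcal/mol: within the allowance. The 180 steps counted include this step.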